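`C[C:5]1=[C:7](O)C[NH:1][C:2](=O)C1`

Two bonds have to be made and one broken in this step: C2-C5 forms, N1-C7 forms, and N1-C2 breaks. The whole change is written `C[C:5]1=[C:7](O)C[NH:1][C:2](=O)C1>>C[C:5]1([C:7]2(O)C[NH:1]2)C[C:2]1=O`. In the reactant `C[C:5]1=[C:7](O)C[NH:1][C:2](=O)C1` a six-membered ring holds the amide nitrogen N1 bonded to the carbonyl carbon C2, and on the other side of the ring the carbon-carbon double bond between C5, which bears the methyl group, and C7, which bears the hydroxyl group. In the product `C[C:5]1([C:7]2(O)C[NH:1]2)C[C:2]1=O` the six-membered ring is gone. C5 now belongs to a three-membered carbon ring that contains the carbonyl carbon C2, and C7 belongs to a three-membered ring that contains N1; the two small rings are joined through C7-C5, which drops to a single bond. At the saddle point the reacting atoms N1, C2, C5 and C7 form a ring of four atoms, so the amide bond is exchanged across the double bond in the same step.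

The structures leave open how high the barrier of such an exchange is, what the reaction energy is, and how the two numbers move when the level of theory is changed. On the conventions, barriers are counted from the minimum at the reactant end of the path; unless something else is named they are given in electronic energy, in the gas phase, at B3LYP-D3(BJ)/def2-SVP. The saddle point and the minima on both sides were optimised at that level, and every other level enters as a single point on those geometries.

For the climb the calculation gives a barrier of 101.3 kcal/mol in electronic energy above the minimum at the reactant end of the path at B3LYP-D3(BJ)/def2-SVP in the gas phase. For the change from reactant to product it gives a 68.3 kcal/mol reaction energy in electronic energy between the minima at the two ends of the path at B3LYP-D3(BJ)/def2-SVP in the gas phase.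

What does the dispersion term contribute? With the term left out the calculation gives a barrier of 101.6 kcal/mol in electronic energy above the minimum at the reactant end of the path at B3LYP/def2-SVP//B3LYP-D3(BJ)/def2-SVP in the gas phase. Stated as a shift, at B3LYP-D3(BJ)/def2-SVP, in electronic energy, the D3(BJ) dispersion term moves the barrier, counted from the minimum at the reactant end of the path, by 0.4 kcal/mol, which counts as about the same. The product side then comes out with a 67.9 kcal/mol reaction energy in electronic energy between the minima at the two ends of the path at B3LYP/def2-SVP//B3LYP-D3(BJ)/def2-SVP in the gas phase.

The remaining level differs in both method and basis set. Here the calculation gives a barrier of 101.1 kcal/mol in electronic energy above the minimum at the reactant end of the path at M06-2X/def2-TZVP//B3LYP-D3(BJ)/def2-SVP in the gas phase, and for the product side a 61.9 kcal/mol reaction energy in electronic energy between the minima at the two ends of the path at M06-2X/def2-TZVP//B3LYP-D3(BJ)/def2-SVP in the gas phase. Set against the level of the geometry, in electronic energy in the gas phase, the change from B3LYP-D3(BJ)/def2-SVP to M06-2X/def2-TZVP//B3LYP-D3(BJ)/def2-SVP moves the barrier, counted from the minimum at the reactant end of the path, by 0.2 kcal/mol, which counts as about the same.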